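Start with the drawing, and look at what sits on or next to the reacting atoms: `C[C:8]#[CH:9].c1cncc([S:1][OH:3])c1>>C/[CH:8]=[CH:9]/[S@@:1](c1cccnc1)=[O:3]`. The step drawn here, read from left to right, is a syn addition of a sulfenic acid to an alkyne over five centres, giving the vinyl sulfoxide. What do you have on the left? Propyne, `[CH:9]#[C:8]C`, whose C8 carries a methyl group and whose C9, the end of the triple bond, carries one hydrogen. Beside it stands the sulfenic acid `[OH:3][S:1]c1cccnc1`: S1 sits on a pyridine ring, at the ring carbon next but one to the ring nitrogen, and it bears O3, which in turn bears H3. And on the right? One molecule, the vinyl sulfoxide `C/[CH:8]=[CH:9]/[S@:1](=[O:3])c1cccnc1`. Which bonds are new? C8-H3 forms, and C9-S1 forms. Which bond is gone? O3-H3 breaks: H3 passes from oxygen to C8. C8-C9, a triple bond on the left, is drawn as a double bond on the right. The bond from sulfur to oxygen, drawn single on the left, is drawn double on the right. What sits at the two alkene carbons now? C8 has the methyl group and the former H3; C9 has its own hydrogen and S1. Across C8-C9, the methyl group and S1 stand trans, H3 and S1 cis. S1 has three partners: the ring, O3 and C9. The energies are electronic, in the gas phase; one set of geometries, optimised at B3LYP-D3(BJ)/def2-SVP, serves both levels; by reaction energy is meant the difference between the separate, relaxed molecules of the two sides. This step's reaction energy reads -23.0 kcal/mol at B3LYP-D3(BJ)/def2-SVP and -29.4 kcal/mol at B3LYP-D3(BJ)/def2-TZVP; the shift is -6.4 kcal/mol. Among the 339 steps counted for this class, the shift has its median at -6.0 kcal/mol; -6.6 kcal/mol to -4.5 kcal/mol holds eight of ten; this step is among those counted and lies inside that span. With a further step of this class in hand, the class's rule gives that step's reaction energy at B3LYP-D3(BJ)/def2-TZVP as the one at B3LYP-D3(BJ)/def2-SVP less 6.0 kcal/mol; 1.5 kcal/mol is the margin, that span's farthest reach from its median; the margin tells how well the one level can stand in for the other in this class, not how accurate either is. This step by the rule: -23.0 kcal/mol less 6.0 kcal/mol comes to -29.0 kcal/mol; the calculation at B3LYP-D3(BJ)/def2-TZVP has -29.4 kcal/mol; the two values lie 0.4 kcal/mol apart, inside the margin; taken over unchanged, the value at B3LYP-D3(BJ)/def2-SVP would lie 6.4 kcal/mol from the one at B3LYP-D3(BJ)/def2-TZVP.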